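Start with the groups at the reacting atoms, straight off the drawing: `N#CC[N:4]=[N+:1]=[N-:8].CCOC(=O)[C:2]#[CH:9]>>CCOC(=O)[c:2]1[n:8][n:1][n:4](CC#N)[cH:9]1`. The step drawn here, read from left to right, is a 1,3-dipolar cycloaddition of an azide to an alkyne. On the azide, N4 carries a cyanomethyl group, a methylene carbon that links N4 to the cyano group. N1 is the middle nitrogen, with the formal plus charge, and N8 is the outer nitrogen, with the formal minus charge and no substituent. N4-N1 and N1-N8 are both drawn as double bonds. On the alkyne, C2 carries the ethyl ester group, attached through its carbonyl carbon, and C9 is the terminal carbon, with one hydrogen. C9-C2 is the triple bond between them.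

Two bonds form. N4-C9 joins the substituted nitrogen to the terminal alkyne carbon, and N8-C2 joins the outer nitrogen to the carbon with the ester group. No atom leaves: every atom of both molecules is in the product. At the saddle point the reacting atoms N4, N1, N8, C2 and C9 form a ring of five atoms.

The product is a triazole, with a new five-membered ring running through C2, N8, N1, N4 and C9 and back to C2, and three adjacent nitrogens in it. C9-C2, N4-N1 and N1-N8 are now ring bonds. N4 bears the cyanomethyl group, C2 the ester group and C9 its hydrogen, and the product is drawn with no formal charges.

Counted from the separated molecules: electronic energies, gas phase, geometries from B3LYP-D3(BJ)/def2-SVP throughout. Between B3LYP/def2-SVP and B3LYP-D3(BJ)/def2-SVP this step's barrier moves by -5.5 kcal/mol: from 16.9 kcal/mol to 11.4 kcal/mol. Among the 131 steps of its class computed alike the median move is -6.6 kcal/mol; between -8.0 kcal/mol and -5.2 kcal/mol lie eight of ten: this step lies inside that span. Add the class's median to a barrier at B3LYP/def2-SVP: in eight of ten or more of these steps the sum lay within 1.4 kcal/mol of the barrier at B3LYP-D3(BJ)/def2-SVP; on a next step of the class allow for as much. For this step the sum is 10.3 kcal/mol and the barrier at B3LYP-D3(BJ)/def2-SVP 11.4 kcal/mol: 1.1 kcal/mol apart, within the allowance; taken as it is, the barrier at B3LYP/def2-SVP misses that at B3LYP-D3(BJ)/def2-SVP by 5.5 kcal/mol; this step is one of the 131 steps counted.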